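In `O=[C:6]1[CH:1]=[C:5](Cl)[C@@H:4]1c1ccco1>>O=[C:6]=[CH:1]/[C:5](Cl)=[CH:4]/c1ccco1`, the bond to break is C6-C4, and no bond has to form between atoms that start apart.

As drawn, from left to right, this step is an electrocyclic ring opening of a cyclobutenone to a vinylketene.

Left side, for my notes: the reactant is a four-membered ring made of a ketone carbon, the two carbons of a ring double bond, and one saturated carbon that is a stereocentre. Atom by atom: C6 carries the ketone oxygen and is bonded to C1 and C4. C1 carries a hydrogen and is double-bonded to C5. C5 carries the chlorine and is bonded to C4. C4 carries a hydrogen and a furan ring, attached through the furan carbon next to the furan oxygen.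

Right side: the four-membered ring is gone and the product is an open chain, with the ketene at one end and the furan ring at the other. C6 is now double-bonded to its oxygen and to C1. C6-C1 rises to a double bond, C5-C4 rises to a double bond, and C1-C5 drops to a single bond. As drawn, C1 and the furan ring are trans across C5-C4, which puts the chlorine and the furan ring on the same side.

The geometries come from B3LYP-D3(BJ)/def2-SVP and stay the same at both levels; the comparison is of electronic energies in the gas phase; a reaction energy is the difference between the minima at the two ends of the path.

This step's reaction energy reads -7.5 kcal/mol at B3LYP-D3(BJ)/def2-SVP and -9.0 kcal/mol at B3LYP-D3(BJ)/def2-TZVP: a shift of -1.5 kcal/mol.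

Within the class, over 127 counted steps, the shift has a median of -1.7 kcal/mol, eight of ten from -2.2 kcal/mol to -1.0 kcal/mol; among those counted, this step lies inside that span.

On a further step of the class, the estimate of the reaction energy at B3LYP-D3(BJ)/def2-TZVP is the value at B3LYP-D3(BJ)/def2-SVP less 1.7 kcal/mol, give or take 0.7 kcal/mol (how far the span above reaches from its median); it is the shift's spread that the margin measures: how near either level comes to the true value is another matter.

On this step: -7.5 kcal/mol less 1.7 kcal/mol gives -9.2 kcal/mol, against -9.0 kcal/mol at B3LYP-D3(BJ)/def2-TZVP, 0.2 kcal/mol away, inside the margin.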